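I start at the reactant end, where no bond has changed yet. I have two molecules. One is `C1CC1[N+:7](=[CH2:1])[O-:6]`. In it N7 carries a cyclopropyl ring, a double bond to the methylene carbon C1, and the oxide O6. N7 has the formal plus, O6 the formal minus. The other molecule is `COC[C:9]#[CH:8]`. Its triple bond runs between C9 and the terminal carbon C8. C9 also holds the methoxymethyl group.

Now I read the product, `COC[C:9]1=[CH:8][O:6][N:7](C2CC2)[CH2:1]1`. It has a ring of five atoms: C1, C9, C8, O6, N7. I go round it bond by bond. C1-C9 forms. O6-C8 forms. C1-N7 drops to a single bond. The triple bond between C9 and C8 is drawn as a double bond in the product. The formal charges on N7 and O6 are gone. The cyclopropyl ring stays on N7 and the methoxymethyl group stays on C9. In the calculation the reacting atoms form a ring of five atoms at the transition state.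

That gives me my questions. Where on the path does the transition state lie? How high is it? How long are the two new bonds at the points I visit? Do the bonds change in one go or in separate phases?

I need conventions to read anything along the path. For the energies: energies are given in electronic energy at B3LYP-D3(BJ)/def2-SVP in the gas phase, unless something else is named, and a barrier is counted from the complex of the two partners. For the bonds: the bond orders are of Wiberg's kind, in the IAO basis.

I take the shape of the path as my opening question. The calculation finds that along the path the bonds change in one stage. I commit to that and walk.

My opening stop is on the reactant side of the stretch. I look at the two gaps, from C1 to C9 and from O6 to C8. Computed there, at 25% of the stretch of the path in which the bonds change the electronic energy at B3LYP-D3(BJ)/def2-SVP in the gas phase is 12.9 kcal/mol above the complex of the two partners, with C1-C9 at 2.40 Å (bond order 0.16), O6-C8 at 2.28 Å (0.16).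

Next I want the top. As for its place, the transition state lies at 42% of the stretch of the path in which the bonds change. On the bond changes, judged by how far the bond changes have come, the transition state is early. The path's own summit amounts to a 15.7 kcal/mol barrier in electronic energy above the complex of the two partners at B3LYP-D3(BJ)/def2-SVP in the gas phase. On the same geometries, the second treatment returns an 18.6 kcal/mol barrier in electronic energy above the complex of the two partners at ωB97M-V/def2-TZVP//B3LYP-D3(BJ)/def2-SVP in the gas phase.

Now I step past the summit. I want the two gaps again, and the energy on the product side of the top. In the optimised path, at 49% of the stretch of the path in which the bonds change the electronic energy at B3LYP-D3(BJ)/def2-SVP in the gas phase is 14.9 kcal/mol above the complex of the two partners, with C1-C9 at 2.07 Å (bond order 0.47), O6-C8 at 2.03 Å (0.42).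

One question is left. Where does each new bond reach its midpoint? For the carbon-carbon bond, C1-C9 is half changed at 52% of the stretch of the path in which the bonds change. For the oxygen-carbon bond, O6-C8 is half changed at 58% of that stretch.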